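The groups around the reacting atoms can be read straight off the drawing: `[H]/[N:7]=[C:5](\C)C(C)(C)[C:1](C)([OH:4])[CH3:8]>>CC(C)([C:5](C)([NH2:7])[CH3:8])[C:1](C)=[O:4]`. A class means here the same pattern of bonds that form, break or change their order, between the same elements; its members are steps of two public data sets, computed anew.

The left-hand molecule has a backbone of three carbons: C5, then a central quaternary carbon carrying two methyl groups, then C1. C5 is the carbon of an imine. It is double-bonded to N7, which carries a single hydrogen, and it bears a methyl group of its own besides its link to the central carbon. C1 is the carbon of a tertiary alcohol. It carries the hydroxyl group, made up of O4 and H4, and two methyl groups, one of which is labelled C8. The molecule is a hydroxy imine whose two functional carbons are separated by that one central carbon, and neither C5 nor C1 bears a hydrogen of its own.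

The drawing asks for two groups to travel along the chain. The methyl group C8 leaves C1 and ends up on C5: C1-C8 breaks and C8-C5 forms. H4 leaves O4 and ends up on N7: O4-H4 breaks and N7-H4 forms. All of this belongs to the same step. C1-O4 rises to a double bond and C5-N7 drops to a single bond. At the saddle point the reacting atoms C1, C8, C5, N7, H4 and O4 form a ring of six atoms. The two methyl groups on the central carbon and the unlabelled methyl groups on C1 and C5 are drawn unchanged on both sides. The product is new at both ends: C1 is now a ketone carbon, and C5 now bears two methyl groups and a primary amine, with two hydrogens on N7.

The geometries come from B3LYP-D3(BJ)/def2-SVP; the barriers, electronic energies in the gas phase, count from the minimum at the reactant end of the path. Between M06-2X/def2-TZVP and ωB97M-V/def2-TZVP this step's barrier moves by -1.1 kcal/mol: from 61.7 kcal/mol to 60.6 kcal/mol. Of its class 31 steps are computed alike: for them that move has a median of -0.4 kcal/mol, and eight of ten lie between -1.3 kcal/mol and +0.8 kcal/mol: this step lies inside that span. Between M06-2X/def2-TZVP and ωB97M-V/def2-TZVP the class's median move is small, -0.4 kcal/mol: on a next step of this class computed alike it is the allowance that counts: 1.2 kcal/mol around the barrier at M06-2X/def2-TZVP with the median added, as in eight of ten or more of these steps. This step's own sum, 61.3 kcal/mol, misses its barrier at ωB97M-V/def2-TZVP by 0.7 kcal/mol: within the allowance; with nothing added the two barriers lie 1.1 kcal/mol apart; this step is one of the 31 steps counted.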